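What barrier does this step have in two kinds of calculation, where does it stand among its class, and what is to be allowed for on a next step of that class?

In `C[C:5]#[N+:1][N-:2]/[CH:3]=[C:9](/C1CCC1)[CH3:8]>>C/[CH:5]=[N:1]/[N:2]=[CH:3]\[C:9](C1CCC1)=[CH2:8]`, C5 carries a methyl group and a triple bond to N1, which bears the positive charge. N2, with the negative charge, links N1 to the vinyl carbon C3, which carries one hydrogen. The far vinyl carbon C9 carries a cyclobutyl group and the methyl carbon C8, and H8 is the hydrogen on C8 that reacts. The step drawn here, read from left to right, is a [1,6] shift of hydrogen from a methyl group, cis to the dipole on the far carbon of the vinyl group, to the nitrile carbon of an N-vinyl nitrile imine, giving an azine. This shift is one of two rival steps of this nitrile imine, and this calculation does not show it to beat the other, ring closure to a 4H-pyrazole.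

H8-C8 breaks and H8-C5 forms. C8-C9 rises to a double bond, C9-C3 drops to a single bond, and C3-N2 rises to a double bond. N1-C5 is a triple bond in the reactant and a double bond in the product. In the product `[CH2:8]=[C:9](/[CH:3]=[N:2]\[N:1]=[CH:5]\C)C1CCC1`, C5 bears the methyl group and the former H8, C8 is a methylene end on C9, and N1 and N2 carry no formal charge.

Geometries from B3LYP-D3(BJ)/def2-SVP; on them electronic energies in the gas phase, barriers from the reactant at its lowest located minimum. 25.2 kcal/mol at B3LYP-D3(BJ)/def2-SVP, 26.9 kcal/mol at ωB97M-V/def2-TZVP: this step's barrier moves by +1.7 kcal/mol between the two. In its class, 99 steps computed alike, the same change comes to +1.3 kcal/mol in the median and to between -0.2 kcal/mol and +2.3 kcal/mol in eight of ten: this step lies inside that span. The median move of the class, +1.3 kcal/mol, falls short of the allowance in size, so the allowance weighs more; take the barrier at B3LYP-D3(BJ)/def2-SVP of a next step computed alike and add the median of its class; the barrier at ωB97M-V/def2-TZVP should lie within 1.5 kcal/mol of that: the sum lay that near in eight of ten or more of the steps counted. The bare distance between this step's two barriers is 1.7 kcal/mol; the median puts the sum at 26.5 kcal/mol, a distance of 0.4 kcal/mol: within the allowance. This step does not belong to the 99 steps counted.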